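`C[C:4](C)=[CH2:7].[O:9]=[NH+:1][O-:11]>>C[C:4]1(C)[O:11][NH:1][O:9][CH2:7]1` is the first reaction, and `[H]/N=C(/C)N/[NH+:8]=[C-:3]/[H].C=[CH2:2]>>[H]/N=C(/C)N[NH:8][CH2:3][CH:2]=C` is the second reaction. How do the barrier of the ring closure between isobutene and its nitrogen-oxygen partner and the barrier of the hydrogen shift from ethene to a charged carbon stand to each other in electronic energy, and how in free energy?

The first reaction starts from isobutene, `C[C:4](C)=[CH2:7]`, and a small molecule of one nitrogen and two oxygens, `[O:9]=[NH+:1][O-:11]`. In isobutene C4 carries two methyl groups and is joined by a double bond to C7, a methylene end with two hydrogens. In the partner N1 stands in the middle, bears one hydrogen and a formal positive charge, and is drawn with a double bond to O9 and a single bond to O11. O11 bears the formal negative charge. The molecule is neutral overall, with its two charges on neighbouring atoms.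

Two bonds form here. C7-O9 forms between the methylene carbon and the oxygen drawn with the double bond. C4-O11 forms between the carbon with the two methyl groups and the oxygen that bore the negative charge. C4-C7 drops to a single bond, and N1-O9 drops to a single bond too. No bond of either molecule breaks.

The product is `C[C:4]1(C)[O:11][NH:1][O:9][CH2:7]1`. It is a ring of five atoms, made of two carbons, two oxygens and one nitrogen. Going round it one meets C4, O11, N1, O9 and C7. N1 keeps its hydrogen, C4 keeps its two methyl groups, C7 keeps its two hydrogens, and both formal charges are gone. What is new is the ring and the two carbon-oxygen bonds in it. At the saddle point the reacting atoms form a ring of five atoms.

The second reaction starts from a chain molecule, `[H]/N=C(/C)N/[NH+:8]=[C-:3]/[H]`, and ethene, `C=[CH2:2]`. At one end of the chain C3 bears one hydrogen and a formal negative charge and is joined by a double bond to N8. N8 bears one hydrogen and the formal positive charge. N8 is bonded to a further nitrogen with one hydrogen, and that nitrogen to a carbon that carries a methyl group and a double bond to a terminal nitrogen with a hydrogen of its own. Ethene supplies C2 and H2, one of the two hydrogens on that carbon.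

Two bonds form and one breaks. C2-H2 breaks. C3-H2 forms, which puts the hydrogen on the carbon that bore the charge. C3-C2 forms, which ties the same carbon to the ethene carbon that gave the hydrogen up. C3-N8 drops to a single bond.

The product is `[H]/N=C(/C)N[NH:8][CH2:3][CH:2]=C`. C3 is now a methylene carbon between N8 and C2. C2 is still joined by a double bond to its old neighbour, and these three carbons make an allyl group on N8. N8 keeps its hydrogen, both formal charges are gone, and the end of the chain with the methyl group is drawn unchanged. The product is an open chain. At the saddle point three of the four named atoms form a ring, and a bond that changes lies outside it.

Read off the drawings, the two reactions are alike in several ways. Each pairs an alkene with a molecule that has a formal positive charge on a nitrogen and a formal negative charge on the atom next to it, and in each product both charges are gone. Each joins its two partners through two new bonds. They part in other ways. The ring closure makes carbon-oxygen bonds at two different atoms of each partner; the hydrogen shift makes both new bonds at one carbon. The double bond of isobutene is used up, that of ethene remains. Isobutene has eight bonds to hydrogen and its partner one; the chain molecule has seven and ethene four.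

Read off the two lists of bonds, in the second reaction a hydrogen is among the atoms whose bonds form or break, in the first reaction none is; both start from two molecules and end as one.

The level is ωB97M-V/def2-TZVP on geometries from B3LYP-D3(BJ)/def2-SVP in the gas phase throughout; each barrier is counted from the separated molecules. Temperature 298.15 K; zero-point and thermal terms from a frequency calculation at B3LYP-D3(BJ)/def2-SVP.

The first reaction's barrier in kcal/mol: electronic energy 28.9; with zero-point energy 30.3; enthalpy 29.3; free energy (harmonic, 1 atm) 41.7; free energy (low modes after Grimme, 1 M) 39.9. The second reaction's barrier in kcal/mol: electronic energy 28.0; with zero-point energy 27.2; enthalpy 26.8; free energy (harmonic, 1 atm) 36.8; free energy (low modes after Grimme, 1 M) 35.5.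

Two molecules go in and one comes out in the ring closure, and likewise in the hydrogen shift. At 298.15 K a move of the standard state from 1 atm to 1 M takes 1.9 kcal/mol (RT ln 24.46) off both free-energy barriers: two molecules become one saddle point in each reaction. What is left of the last step once the standard state is set aside, about +0.2 in the first reaction and about +0.6 kcal/mol in the second, is the low modes' treatment after Grimme.

For the ring closure on isobutene and the hydrogen shift from ethene, in electronic energy the two barriers lie within 1.0 kcal/mol of each other; in free energy (low modes after Grimme, 1 M) the first reaction's is the higher by 4.4 kcal/mol.

With all its hydrogens left on the atoms that bore them, the ring closure comes next: among the 528 reactions from two molecules with no hydrogen among the atoms whose bonds form or break the zero-point step has a median of +1.4 and its first and last tenth at +0.3 and +2.2 kcal/mol: the first reaction's, +1.4 kcal/mol, lies between these two tenths. H2 travels from C2 to C3, both of them carbons, and the second reaction's zero-point step, -0.8 kcal/mol, lies between the first and the last tenth of the 275 reactions from two molecules, where a hydrogen goes from carbon to carbon: median -0.4, first and last tenth -1.3 and +0.4 kcal/mol.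

Placing the two side by side, the calculation finds that adding zero-point energy moves the second reaction's barrier by -0.8 and the first reaction's by +1.4 kcal/mol: the second reaction's step is the lower by 2.2 kcal/mol. Nine bonds to hydrogen go into the ring closure and eleven into the hydrogen shift, counted off the drawings, and C2-H2 is the one among them that breaks: the first reaction has nine modes above 2,500 cm-1 in the two separate molecules and nine at the saddle point; the second has eleven and ten; in both the first count equals the number of bonds to hydrogen atoms; C2-H2, the one bond to hydrogen that breaks in the second reaction, stands beside one such mode that is missing at its saddle point; the first reaction has no bond to hydrogen that breaks and keeps every such mode. Sorted into the stretches of bonds to hydrogen and the rest, the first reaction's zero-point step has +0.3 from the modes above 2,500 cm-1 and +1.1 kcal/mol from all other modes together, the second's -4.4 and +3.6 kcal/mol: the part of the modes above 2,500 cm-1 is the lower in the second reaction, by 4.7 kcal/mol. In the pair at hand, one ring closure with its hydrogens left in place and one hydrogen shift, the zero-point step is the lower where a hydrogen is among the atoms whose bonds form or break, as in 72 of 100 pairs of this kind. The modes above 2,500 cm-1 are the stretches of the bonds to hydrogen; in the second reaction the hydrogen whose bond breaks has no such stretch at the saddle point, and that stretch's zero-point energy comes off the barrier.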